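`C[Si](C)(C)C[C:3](=O)[O:6]/[CH:7]=[CH:5]\[CH:1]=[N:9]\C>>C[Si](C)(C)C[C:3](=O)[N:9](C)/[CH:1]=[CH:5]\[CH:7]=[O:6]`

`C/[N:9]=[CH:1]/[CH:5]=[CH:7]\[O:6][C:3](=O)c1cccc(F)c1>>C[N:9](/[CH:1]=[CH:5]\[CH:7]=[O:6])[C:3](=O)c1cccc(F)c1`

Each of the two reactions drawn here, read from left to right, is a 1,5-shift of an acyl group from oxygen to nitrogen.

The (trimethylsilyl)methyl member and the 3-fluorophenyl member share one backbone: O6 is bound to C7, C7 is double-bonded to C5, C5 is joined to C1, and C1 is double-bonded to N9, which carries a methyl group. Read from the oxygen end, each reactant is an enol ester; read from the nitrogen end, an imine. C3 is the ester carbonyl carbon, attached to O6, and it keeps its own carbonyl oxygen in both products.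

N9-C3 forms and O6-C3 breaks. The chain between them reshuffles its double bonds: N9-C1 drops to a single bond, C1-C5 rises to a double bond, C5-C7 drops to a single bond, and C7-O6 rises to a double bond.

The one change from one reaction to the other is the group on C3, and C3 is the atom that gains one bond and loses another. In the (trimethylsilyl)methyl member, C3 carries a methylene carbon, which in turn carries a silicon bearing three methyl groups. In the 3-fluorophenyl member, C3 is bound directly to a benzene ring with one fluorine on it; a single ring carbon lies between the fluorine-bearing carbon and the ring carbon bound to C3.

Each product is an amide at N9, where the methyl group, C3 and C1 all sit on nitrogen, and an aldehyde at the other end, where O6 is the carbonyl oxygen on C7.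

Each structure is the one optimised in the gas phase, with the solvent model added by a single-point calculation; either member's barrier starts from the reactant at its lowest located minimum; all barriers here are electronic energies from one level, B3LYP-D3(BJ)/def2-SVP; at 1.0 kcal/mol or less a gap counts as too close to call.

In the gas phase, the (trimethylsilyl)methyl member has a barrier of 13.7 kcal/mol and the 3-fluorophenyl member one of 12.4 kcal/mol, a gap of 1.3 kcal/mol with the 3-fluorophenyl member as the lower.

In a conductor-like polarizable continuum model of acetonitrile one finds a barrier of 12.6 kcal/mol for the (trimethylsilyl)methyl member and of 9.8 kcal/mol for the 3-fluorophenyl member; between the two lies a gap of 2.8 kcal/mol, the 3-fluorophenyl member being the lower.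

Between the gas phase and the conductor-like model of acetonitrile the two barriers move by -1.1 kcal/mol (the (trimethylsilyl)methyl member) and -2.6 kcal/mol (the 3-fluorophenyl member); with its sign, as the 3-fluorophenyl member's barrier less the (trimethylsilyl)methyl member's, the gap reads -1.3 kcal/mol and then -2.8 kcal/mol: a move of 1.5 kcal/mol.

With 151 pairs of 137 reactions of this class counted, the sizes of the moves have these medians: 1.1 kcal/mol for a barrier, 0.7 kcal/mol for a gap; for eight of ten gaps the move is 1.5 kcal/mol or less; of the 92 pairs whose gap is called in the gas phase, the order in the conductor-like model of acetonitrile is the same in 83, the reverse in none and too close to call in 9; this pair is among those counted.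

For a further pair of this class, the gap in the conductor-like model of acetonitrile is usually found within 1.5 kcal/mol of the gap in the gas phase; the barriers themselves move somewhat further: 1.1 kcal/mol in the median against 0.7 kcal/mol, less than twice as far; these numbers are on the change of medium alone, not on how true the continuum model is.

With 1.5 kcal/mol, the move of this pair's gap lies within the allowance of 1.5 kcal/mol; and the order stands: the lower barrier is the 3-fluorophenyl member's in the gas phase and in the conductor-like model of acetonitrile.

How often such an estimate holds was counted on some computed cases of the class; for further cases it may hold less often.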